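Start with the ring as drawn in `N[C:8]1=[N:6][CH:3](O)[CH2:1][O:2]1`. It is a five-membered ring running O2, C1, C3, N6, C8. C8 carries an amino group outside the ring, is double-bonded to N6 and single-bonded to O2. C3 carries a hydroxyl group and sits between N6 and C1. C1 is a methylene carbon next to O2, and H1 is one of its two hydrogens.

The products are `O[CH2:3][CH:1]=[O:2]` and `N[C:8]#[N:6]`, so the ring has to come apart at two places. C8-O2 breaks and C3-N6 breaks, which frees the C8 and N6 unit with its amino group. In the other fragment C1-O2 rises to a double bond, giving the aldehyde, while C8-N6, drawn double in the ring, is drawn triple in the product. One thing is left over: C1 has a hydrogen too many for an aldehyde carbon and C3 has one too few. H1 moves across to the neighbouring carbon, so C1-H1 breaks and C3-H1 forms. At the saddle point the reacting atoms form a ring of six atoms.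

That makes three bonds to break in a single step, one of them a carbon-hydrogen bond. How high is the climb for a step like this? What does the ring opening cost between the two ends of the path? And how far does the number depend on the level chosen for the energy?

A word on conventions before any energy: unless something else is named, an energy here is an electronic energy at B3LYP-D3(BJ)/def2-SVP in the gas phase, and a barrier is counted from the minimum at the reactant end of the path. The geometries of the saddle point and of the minima on both sides were optimised at B3LYP-D3(BJ)/def2-SVP; the other levels are single points on those structures.

For the climb itself, keeping the structures of the saddle point and of the minima on both sides as B3LYP-D3(BJ)/def2-SVP gave them, the barrier in electronic energy above the minimum at the reactant end of the path in the gas phase is 80.0 kcal/mol at B3LYP-D3(BJ)/def2-SVP, 80.2 kcal/mol at B3LYP/def2-SVP and 83.0 kcal/mol at ωB97M-V/def2-TZVP. The end-to-end balance at the geometry's own level comes out as a reaction energy of 21.9 kcal/mol in electronic energy between the minima at the two ends of the path at B3LYP-D3(BJ)/def2-SVP in the gas phase.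

Now take the dispersion term away. For the barrier, at B3LYP-D3(BJ)/def2-SVP, in electronic energy, the D3(BJ) dispersion term moves the barrier, counted from the minimum at the reactant end of the path, by 0.2 kcal/mol, which counts as about the same. The calculation then has a reaction energy of 21.8 kcal/mol in electronic energy between the minima at the two ends of the path at B3LYP/def2-SVP//B3LYP-D3(BJ)/def2-SVP in the gas phase.

Next comes the remaining level. Here set against B3LYP-D3(BJ)/def2-SVP, ωB97M-V/def2-TZVP//B3LYP-D3(BJ)/def2-SVP raises the barrier, counted from the minimum at the reactant end of the path, by 3.1 kcal/mol, both in electronic energy in the gas phase. For the step from end to end this calculation returns a reaction energy of 24.7 kcal/mol in electronic energy between the minima at the two ends of the path at ωB97M-V/def2-TZVP//B3LYP-D3(BJ)/def2-SVP in the gas phase.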